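In `[CH:5]#[N+:8][CH2-:6].C[C:9]#[C:7]c1cccnc1>>C[C:9]1=[C:7](c2cccnc2)[CH2:6][N:8]=[CH:5]1` the groups at the reacting atoms can be read straight from the drawing. On the left stands a three-atom unit that carries hydrogen alone: C5 has one hydrogen and is joined to N8 by a triple bond, N8 bears the formal positive charge, and C6, a methylene end with two hydrogens, bears the formal negative charge. The second molecule has its triple bond between C9 and C7. C9 carries a methyl group. C7 carries a pyridine ring, attached through a ring carbon with one further ring carbon between it and the ring nitrogen. The methyl group and the pyridine ring are the two groups other than hydrogen at the four reacting carbons, and both sit on the alkyne, one at each of its ends, while the two carbon ends of the ylide carry hydrogen alone. As drawn, from left to right, this step is a 1,3-dipolar cycloaddition of a nitrile ylide to an alkyne.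

Read from left to right, the drawing joins the two ends of the ylide to the two ends of the alkyne. C5-C9 forms, which links the carbon with one hydrogen to the carbon with the methyl group. C6-C7 forms, which links the methylene end to the carbon with the pyridine ring. Two bonds form, and the drawing shows no bond breaking. C9-C7, a triple bond in the alkyne, stands as a double bond in the product. N8 stays joined to C5 and C6 on both sides of the drawing, and in the product it is doubly bonded to C5 and carries no formal charge. The product is neutral as drawn and holds a five-membered ring with one nitrogen. Going round it from N8, one meets C5, C9, C7 and C6, and then N8 again. The methyl group stays on C9 and the pyridine ring stays on C7, at the two ends of the new ring's carbon-carbon double bond, and C5 keeps its hydrogen. A path was followed from the saddle point down to both ends, and the new bonds between C5 and C9 and between C6 and C7 are the ones to watch along it.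

Energies are electronic, at B3LYP-D3(BJ)/def2-SVP in the gas phase, counted from the complex of the two partners; how far a bond has come means the share made of its change in Wiberg bond order between the path's two ends. 12.5 kcal/mol is the barrier, -84.8 kcal/mol the reaction energy. The saddle point has C5-C9 at 2.34 Å (bond order 0.25) and C6-C7 at 2.53 Å (bond order 0.18). There the two forming bonds have come 20% of their way on the mean; in its class, 207 steps computed alike, the median is 19% and eight of ten lie between 16% and 20%: this step lies at the upper edge of that span, within a point of its end. Up to a reaction energy of -86.8 kcal/mol, their median, these steps make up the more downhill half, with saddle points at a median of 18%; the other half at 19%: within a point of each other: in this class the two halves do not part; this step is of the less downhill half. Taken class by class, 167 classes computed alike: the classes' saddle points lie at a median of 26% in the third with the most downhill median reaction energies (-107.9 kcal/mol to -35.0 kcal/mol), 39% in the middle third, 51% in the third at the uphill end (-7.8 kcal/mol to +38.4 kcal/mol); this step's class, at -86.8 kcal/mol, belongs to the first third; for related steps textbooks know this direction, the more downhill the earlier the saddle point, as the Hammond postulate. In this step's class the bonds have come within 3 points of the class's median in eight of ten or more of the steps: so much to allow for on a next step of the class.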